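In `C[C:2](C)=[C:9](O)C[N:5]=[C:4]=O>>C[C:2]1(C)[C:4](=O)[N:5]2C[C:9]21O`, the bonds to be made are C2-C4 and C9-N5, while C9-C2 drops to a single bond and N5-C4 drops to a single bond. This step is classed by the bonds that change in it: a carbon-carbon bond forms, a carbon-nitrogen bond forms, a carbon-carbon double bond becomes a single bond and a carbon-nitrogen double bond becomes a single bond; the other members are steps that start from one molecule, taken from a public data set and computed anew, that share this pattern. Of a structure only the changing bonds, and which of them have an atom in common, decide on membership; 9 non-hydrogen atoms is the largest member's size. The starting molecule is an open chain with no ring in it. One end is an enol: C2 carries two methyl groups and is double-bonded to C9, and C9 carries a hydroxyl group and a methylene group. The other end is an isocyanate: the methylene carbon is bonded to N5, N5 is double-bonded to C4, and C4 is double-bonded to an oxygen atom. One methylene carbon therefore lies between C9 and N5 in the chain. No atom carries a formal charge as drawn, on either side of the reaction. The product has two rings, and the new C9-N5 bond belongs to both of them. The ring of four atoms runs through C2, C4, N5 and C9, and the ring of three atoms holds C9, N5 and the methylene carbon. C2 now bears its two methyl groups on a saturated carbon, C4 is a carbonyl carbon, N5 has three single bonds, and C9 bears the hydroxyl group. The geometries come from B3LYP-D3(BJ)/def2-SVP; the barriers, electronic energies in the gas phase, count from the minimum at the reactant end of the path. Between B3LYP/def2-SVP and B3LYP-D3(BJ)/def2-SVP this step's barrier moves by -2.4 kcal/mol: from 43.6 kcal/mol to 41.2 kcal/mol. The 91 steps of its class computed alike show -0.4 kcal/mol in the median for that change, eight of ten between -1.6 kcal/mol and +0.5 kcal/mol: this step lies under the lower end of that span. The class's median move is small, -0.4 kcal/mol, so it is the allowance that counts; for a next step of this class computed alike, add the class's median to its barrier at B3LYP/def2-SVP and allow 1.2 kcal/mol either way for the barrier at B3LYP-D3(BJ)/def2-SVP: the sum lay that near in eight of ten or more of the steps counted. Left as it stands, this step's 43.6 kcal/mol at B3LYP/def2-SVP lies 2.4 kcal/mol from its barrier at B3LYP-D3(BJ)/def2-SVP; once the median is added the distance is 2.0 kcal/mol (the sum: 43.2 kcal/mol): outside the allowance. This step belongs to the 91 steps counted.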